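Start with the ring of atoms in which the bonds change. Trace it with me through `CCC[C:8]([N:4](C)[CH2:1][CH:7]=[CH2:9])=[CH2:5]`: C5 is joined to C8, C8 to N4, N4 to C1, C1 to C7, and C7 to C9. That is a chain of six atoms, with a double bond at either end. What closes the chain? The two ends meet, and C5-C9 forms. What opens it again on the other side? N4-C1 breaks. At the saddle point the six reacting atoms form a ring, and the optimised structure has it as a boat.

Now follow the remaining four bonds in the drawn structures. C5-C8 drops to a single bond, and C8-N4 rises to a double bond. C7-C9 drops to a single bond, and C1-C7 rises to a double bond. The outcome is `CCC/[C:8](=[N:4]\C)[CH2:5][CH2:9][CH:7]=[CH2:1]`, in which the allyl group has left the nitrogen and hangs on C5 through C9. The propyl chain on C8 and the methyl group on N4 are carried along unchanged. One bond forms, one breaks, four change their order, and all of it belongs to the same step.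

You can read all that from the drawing. What you cannot read from it is a height. How high is the barrier, and how does the answer depend on the level you ask? Before any number, you need the convention: barriers are counted from the reactant at its lowest located minimum; unless something else is named they are given in electronic energy, in the gas phase, at B3LYP-D3(BJ)/def2-SVP. The saddle point and the minima on both sides were optimised at B3LYP-D3(BJ)/def2-SVP, and every other level is a single point on those geometries.

Begin with the geometry's own level, where the climb comes out as a 38.8 kcal/mol barrier in electronic energy above the reactant at its lowest located minimum at B3LYP-D3(BJ)/def2-SVP in the gas phase. And the two sides of the step? Here you find a -6.1 kcal/mol reaction energy in electronic energy between the separate, relaxed molecules of the two sides at B3LYP-D3(BJ)/def2-SVP in the gas phase.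

Now turn to the first of the single points. You then have a 40.4 kcal/mol barrier in electronic energy above the reactant at its lowest located minimum at B3LYP/def2-SVP//B3LYP-D3(BJ)/def2-SVP in the gas phase. Said as a shift, at B3LYP-D3(BJ)/def2-SVP, in electronic energy, the D3(BJ) dispersion term lowers the barrier, counted from the reactant at its lowest located minimum, by 1.5 kcal/mol. For the two sides, the single points yield a -6.7 kcal/mol reaction energy in electronic energy between the separate, relaxed molecules of the two sides at B3LYP/def2-SVP//B3LYP-D3(BJ)/def2-SVP in the gas phase.

Move on to the second of the single points. What does the saddle point cost then? The answer is a 36.6 kcal/mol barrier in electronic energy above the reactant at its lowest located minimum at B3LYP-D3(BJ)/6-31G(d)//B3LYP-D3(BJ)/def2-SVP in the gas phase. Against the geometry's own level, going from B3LYP-D3(BJ)/def2-SVP to B3LYP-D3(BJ)/6-31G(d)//B3LYP-D3(BJ)/def2-SVP, in electronic energy in the gas phase, lowers the barrier, counted from the reactant at its lowest located minimum, by 2.2 kcal/mol. The product side stands at a -8.2 kcal/mol reaction energy in electronic energy between the separate, relaxed molecules of the two sides at B3LYP-D3(BJ)/6-31G(d)//B3LYP-D3(BJ)/def2-SVP in the gas phase.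

One level remains. It gives a 42.7 kcal/mol barrier in electronic energy above the reactant at its lowest located minimum at M06-2X/6-311+G(d,p)//B3LYP-D3(BJ)/def2-SVP in the gas phase, along with a -5.8 kcal/mol reaction energy in electronic energy between the separate, relaxed molecules of the two sides at M06-2X/6-311+G(d,p)//B3LYP-D3(BJ)/def2-SVP in the gas phase. As for its shift, going from B3LYP-D3(BJ)/def2-SVP to M06-2X/6-311+G(d,p)//B3LYP-D3(BJ)/def2-SVP, in electronic energy in the gas phase, raises the barrier, counted from the reactant at its lowest located minimum, by 3.9 kcal/mol.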